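`C1COC(/[CH:1]=[CH:8]/[CH2:7][O:9][C:2]#[N:4])O1`

The ring of atoms in which the bonds change is, at the saddle point, a ring of six: C1, C8, C7, O9, C2 and N4. The reaction as drawn is `C1COC(/[CH:1]=[CH:8]/[CH2:7][O:9][C:2]#[N:4])O1>>C1COC([C@@H:1]([N:4]=[C:2]=[O:9])[CH:8]=[CH2:7])O1`. The step drawn here, read from left to right, is a [3,3]-sigmatropic rearrangement of an allylic cyanate or thiocyanate to an isocyanate or isothiocyanate.

What is the reactant? It has a chain of three carbons, C1, C8 and C7, with a double bond between C1 and C8. C7 is a methylene carbon bonded to O9. O9 is bonded to C2, the carbon of a cyano group, and the triple bond of that group runs from C2 to N4. The six labelled atoms thus lie in one open chain, in the sequence N4, C2, O9, C7, C8, C1.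

What is the product? Here N4 is bonded to C1. The group on C1 is an isocyanate, with N4 doubly bonded to C2 and C2 doubly bonded to O9. C8 and C7 make up a vinyl group, and C7 is its methylene end.

Which bonds form and which break? One bond of each kind: N4-C1 forms, and it joins the two ends of the chain. O9-C7 breaks, and this bond stands in the middle of the chain.

What becomes of the other bonds of the chain? C2-O9 rises to a double bond, and so does C7-C8. N4-C2 drops to a double bond, and C8-C1 drops to a single bond. All six changes belong to the same step.

What do the reacting atoms bear? N4, C2 and O9 bear nothing beyond their neighbours in the chain. C7 bears two hydrogens on both sides of the reaction, and C8 bears one. C1 bears one hydrogen and one further group, so the new bond N4-C1 forms at the carbon that carries this group.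

What is that group? It is a cyclic acetal, attached through its acetal carbon, which bears one hydrogen and two oxygens. The ring of this acetal has five members, three carbons and two oxygens, and a two-carbon bridge links the oxygens. In the product C1 bears four different groups: hydrogen, N4, C8 and the acetal carbon. It is a stereocentre, drawn with one configuration.

A bond's progress is the share made of its change in Wiberg bond order from end to end of the path; the energies, electronic, in the gas phase, at B3LYP-D3(BJ)/def2-SVP, count from the minimum at the reactant end of the path. 14.2 kcal/mol is the barrier, -29.2 kcal/mol the reaction energy. The saddle point has N4-C1 at 2.46 Å (bond order 0.17) and O9-C7 at 2.05 Å (bond order 0.33).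

On the mean the two forming and breaking bonds have come 39% of their way at the saddle point; the 162 steps of its class computed alike show a median of 38%, eight of ten between 34% and 41%: this step lies inside that span. Cut in two at their median reaction energy, -29.8 kcal/mol, these steps part so: the more downhill half has its saddle points at a median of 36%, the other half at 40%: in this class the bonds have come less far at the saddle points of the more downhill steps; this step is of the less downhill half. Over 87 classes computed alike the classes' saddle points lie at a median of 27% in the most downhill third of the classes, by their median reaction energies (-107.9 kcal/mol to -31.5 kcal/mol), of 39% in the middle third and of 51% in the third at the uphill end (-9.5 kcal/mol to +39.7 kcal/mol); this step's class, at -29.8 kcal/mol, stands in the middle third; for related steps textbooks know this direction, the more downhill the earlier the saddle point, as the Hammond postulate.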